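`C/[CH:2]=[CH:9]/[CH:5]=[CH2:6].CC[C:3]#[C:8]C(=O)OC`

A methyl group sits on C2, one end of the diene chain in the reaction `C/[CH:2]=[CH:9]/[CH:5]=[CH2:6].CC[C:3]#[C:8]C(=O)OC>>CC[C:3]1=[C:8](C(=O)OC)[C@@H:2](C)[CH:9]=[CH:5][CH2:6]1`, and the other end, C6, is a methylene carbon. The two inner carbons, C9 and C5, carry hydrogen alone. On the alkyne, C3 bears an ethyl group and C8 bears the methyl ester group. Read from the drawing, C6 joins C3 and C2 joins C8, so two bonds form and a six-membered carbon ring closes in the product. C5-C9 rises to a double bond, while C6-C5 and C9-C2 each drop to a single bond. C3-C8, drawn triple in the alkyne, stands double in the product. The step drawn here, read from left to right, is a Diels-Alder reaction with an alkyne as the dienophile. Turning an acyl group about its bond to the alkyne carbon can give more than one saddle point, and only one of them is given here, so its barrier is not shown to be the lowest; in a check of twelve reactions of ester and ketone alkynes (b3lyp-d3bj with def2-svp, three starts each, one group turned) two or three were found, the next about as high as the lowest on ten.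

How high does this saddle point lie above the two molecules, and how far does that number differ from level to level? The saddle point and the minima on both sides were optimised at B3LYP-D3(BJ)/def2-SVP in the gas phase, and every other level enters as a single point on those structures. Unless something else is named, an energy here is an electronic energy at B3LYP-D3(BJ)/def2-SVP in the gas phase and a barrier is counted from the separated molecules.

On the optimised structures the calculation finds a 13.4 kcal/mol barrier at B3LYP-D3(BJ)/def2-SVP in the gas phase, in electronic energy, above the separated molecules. The first single point yields a 24.5 kcal/mol barrier at B3LYP/def2-SVP//B3LYP-D3(BJ)/def2-SVP in the gas phase, in electronic energy, above the separated molecules. The next one comes to a 17.9 kcal/mol barrier at M06-2X/6-311+G(d,p)//B3LYP-D3(BJ)/def2-SVP in the gas phase, in electronic energy, above the separated molecules. The same saddle point then has a 19.5 kcal/mol barrier at M06-2X/def2-TZVP//B3LYP-D3(BJ)/def2-SVP in the gas phase, in electronic energy, above the separated molecules. Another single point gives a 20.8 kcal/mol barrier at ωB97X-D/def2-TZVP//B3LYP-D3(BJ)/def2-SVP in the gas phase, in electronic energy, above the separated molecules. The remaining one yields a 19.6 kcal/mol barrier at ωB97M-V/def2-TZVP//B3LYP-D3(BJ)/def2-SVP in the gas phase, in electronic energy, above the separated molecules.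

What separates the two ends of the step? The optimised minima carry a reaction energy of -64.3 kcal/mol at B3LYP-D3(BJ)/def2-SVP in the gas phase, in electronic energy, between the separate, relaxed molecules of the two sides, and the first single points on them give a reaction energy of -52.7 kcal/mol at B3LYP/def2-SVP//B3LYP-D3(BJ)/def2-SVP in the gas phase, in electronic energy, between the separate, relaxed molecules of the two sides and a reaction energy of -61.9 kcal/mol at M06-2X/6-311+G(d,p)//B3LYP-D3(BJ)/def2-SVP in the gas phase, in electronic energy, between the separate, relaxed molecules of the two sides. Next in the series stand a reaction energy of -59.4 kcal/mol at M06-2X/def2-TZVP//B3LYP-D3(BJ)/def2-SVP in the gas phase, in electronic energy, between the separate, relaxed molecules of the two sides and a reaction energy of -61.0 kcal/mol at ωB97X-D/def2-TZVP//B3LYP-D3(BJ)/def2-SVP in the gas phase, in electronic energy, between the separate, relaxed molecules of the two sides. The series closes with a reaction energy of -62.5 kcal/mol at ωB97M-V/def2-TZVP//B3LYP-D3(BJ)/def2-SVP in the gas phase, in electronic energy, between the separate, relaxed molecules of the two sides.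

What part does the dispersion term play in the barrier? At B3LYP-D3(BJ)/def2-SVP, in electronic energy, the D3(BJ) dispersion term lowers the barrier, counted from the separated molecules, by 11.1 kcal/mol. How far do the remaining levels stand from the level of the geometry? For the first of them, in electronic energy in the gas phase, the change from B3LYP-D3(BJ)/def2-SVP to M06-2X/6-311+G(d,p)//B3LYP-D3(BJ)/def2-SVP raises the barrier, counted from the separated molecules, by 4.5 kcal/mol. Next, in electronic energy in the gas phase, the change from B3LYP-D3(BJ)/def2-SVP to M06-2X/def2-TZVP//B3LYP-D3(BJ)/def2-SVP raises the barrier, counted from the separated molecules, by 6.1 kcal/mol. In the same way, in electronic energy in the gas phase, the change from B3LYP-D3(BJ)/def2-SVP to ωB97X-D/def2-TZVP//B3LYP-D3(BJ)/def2-SVP raises the barrier, counted from the separated molecules, by 7.4 kcal/mol. Finally, in electronic energy in the gas phase, the change from B3LYP-D3(BJ)/def2-SVP to ωB97M-V/def2-TZVP//B3LYP-D3(BJ)/def2-SVP raises the barrier, counted from the separated molecules, by 6.2 kcal/mol.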